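A: The forecaster had the drawn reaction and the list of bonds that change. It saw nothing of the calculation's numbers. The reaction as drawn is `c1(/[C:6](=[CH:5]/Oc2ccccc2)[O:2][CH2:4][CH:1]=[CH2:3])ccc(cc1)C[C@H]1SC(NC1=O)=O>>O(c1ccccc1)[C@H:5]([CH2:3][CH:1]=[CH2:4])[C:6](=[O:2])c1ccc(C[C@H]2SC(=O)NC2=O)cc1`.

B: What can anyone read off that?

A: C4-O2 breaks and C3-C5 forms. O2-C6 rises to a double bond and C6-C5 turns into a single bond. C1-C4 becomes double and C3-C1 becomes single. C5 bears the phenoxy group and C6 bears the aryl ring. The five-membered ring with sulfur holds none of the changing bonds. What happens here is a Claisen shift of an allyl enol ether.

B: How did the forecaster reason toward a barrier?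

A: The forecaster reasoned from the unsubstituted parent. It expected the aryl group on C6 to stabilise the charge and radical character developing as C4-O2 loosened. It expected twisting out of conjugation to limit that gain. The forecaster mistakenly thought the phenoxy group on C5 would make C5 more nucleophilic, though such a π donor does that for the far carbon, C6. It expected a further decrease in the barrier from that supposed effect on C5.

B: And the two bonds at the transition state?

A: The forecaster reasoned that donor groups would favour a looser structure. It expected C4-O2 to stretch somewhat beyond its length in the parent. The forecaster expected C3-C5 to stay long. It pictured an early carbon-carbon contact in a strongly exothermic reaction driven by carbonyl formation.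

B: Where do the numbers come from?

A: Both geometries and energies were obtained with OrbMol v2, which is a neural network potential. The scale is gas-phase electronic energy, from the path's first minimum.

B: Then how does the energy come out?

A: This step carries a reaction energy of -23.2 kcal/mol, between the minima at either end. The climb comes out as a 26.9 kcal/mol barrier. The blind guess of 25.5 kcal/mol for the barrier turned out 1.4 kcal/mol too low. The path was traced from a single initial conformer.

B: Take the breaking bond.

A: The calculation returns C4-O2 measuring 1.43 Å in the path's first minimum against a C4-O2 distance of 1.89 Å in the transition structure. The guess of 2.00 Å for C4-O2 proved 0.11 Å too long. The bond orders are of Wiberg's kind, from GFN2-xTB.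

B: What does that scheme give for this bond?

A: C4-O2 carries a bond order of 0.45 for C4-O2 at the transition state.

B: And the bonds that neither form nor break?

A: The enol part of the ring of atoms has a bond order of 1.38 for C6-C5 and a bond order of 1.36 for O2-C6. The allyl part has a bond order of 1.38 for C1-C4 and a bond order of 1.53 for C3-C1.

B: That leaves the forming bond, C3-C5.

A: That bond carries a bond order of 0.33 for C3-C5. The optimised structures give C3-C5 measuring 1.53 Å at the product end of the path and a C3-C5 distance of 2.19 Å in the transition state. The forecast of 2.35 Å for C3-C5 proved 0.16 Å too long. The potential approximates ωB97M-V with def2-TZVPD. A fit to DFT on steps of this kind lowered the energy of the saddle point by three tenths of a kcal/mol.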